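How far, and which way, is the barrier of this step corrected, and what margin do I keep on a further step of its kind?

Look first at the groups on and next to the reacting atoms in the drawing: `CS(=O)(=O)[C:1]([CH:4]=[CH2:2])=[CH2:9].O=C[C:7](Br)=[CH2:6]>>CS(=O)(=O)[C:1]1=[CH:4][CH2:2][CH2:6][C@@:7](Br)(C=O)[CH2:9]1`. The step drawn here, read from left to right, is a Diels-Alder reaction.

One molecule is a diene of four carbons: one double bond joins C9 to C1, the other joins C4 to C2, and C4-C1 is the single bond between them. C1 carries a methylsulfonyl group and C4 carries one hydrogen, while C2 and C9 are the two methylene ends. In the other molecule, an aldehyde of three carbons, the double bond joins the methylene end C6 to C7, and C7 carries a bromine atom and the formyl group.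

Two bonds form. C2-C6 closes between one end of the diene and the methylene end of the aldehyde, and C9-C7 closes between the other end of the diene and the carbon with the bromine atom. C2-C4 drops to a single bond, C1-C9 drops to a single bond, C6-C7 drops to a single bond, and C4-C1 rises to a double bond.

New in the product is a six-membered ring of carbon atoms. C7 now bears the bromine atom and the formyl group beside its ring neighbours C6 and C9, and C1 bears the methylsulfonyl group on the ring's one double bond. At the saddle point the reacting atoms form a ring of six atoms, and the shape is exo, with formyl as the reference group.

One level throughout, B3LYP-D3(BJ)/def2-SVP, geometries and harmonic frequencies included; 298.15 K, ideal gases at 1 atm each; in this class two molecules meet at the saddle point; each barrier is taken from the separated molecules. Three terms lead from the electronic barrier to the free energy of activation: zero-point energy, thermal enthalpy, and minus the temperature times the entropy, each as a change. For this step the calculation gives 7.1 kcal/mol in electronic energy and 21.7 kcal/mol in free energy: its correction is +14.6 kcal/mol. Taken alone the entropy term amounts to +13.7 kcal/mol; joining two freely moving molecules into one unit at the saddle point trades translation and rotation for vibration. In the 3,917 steps counted for this class the median correction is +15.0 kcal/mol, four in five from +14.2 kcal/mol to +15.8 kcal/mol; this step's correction lies inside that range. To estimate a further step of this class, add 15.0 kcal/mol to its electronic barrier and expect to be within 0.8 kcal/mol, as for at least four in five counted steps. For this step the sum is 22.1 kcal/mol, the computed barrier 21.7 kcal/mol: a gap of 0.4 kcal/mol, inside the margin. On the same geometries the more reliable ωB97M-V/def2-TZVP gives this step an electronic barrier of 14.8 kcal/mol.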